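Which bonds have to be made and broken between the labelled atoms in `C/C(c1ccncc1)=[C:5]1/[CH2:2][C:1](=O)[O:4]1>>CC(c1ccncc1)=[C:5]=[O:4].O=[C:1]=[CH2:2]`, and how high is the barrier?

As drawn, from left to right, this step is a [2+2] cycloreversion of a 4-alkylidene beta-lactone to two ketenes.

Two bonds have to break, C2-C5 and C1-O4. Two others are drawn single in the reactant and double in the products: C2-C1 rises to a double bond, and O4-C5 rises to a double bond. All four belong to the one ring of the reactant `C/C(=[C:5]1/[CH2:2][C:1](=O)[O:4]1)c1ccncc1`, a ring of four members. Walk round it: C1 is joined to C2, C2 to C5, C5 to O4, and O4 back to C1.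

Now take each ring atom in turn. C1 is the carbonyl carbon of the lactone, and its exocyclic oxygen stays on it through the step. C2 is a methylene carbon with two hydrogens. O4 is the ring oxygen, with C1 on one side and C5 on the other. C5 carries an exocyclic double bond to an unlabelled carbon, and that carbon bears a methyl group and a pyridine ring, attached through the ring carbon opposite the nitrogen. This double bond stays in place, and the methyl group and the pyridine ring stand outside the bonds that change.

Breaking C2-C5 and C1-O4 divides the ring into two pieces of two atoms each. C1 now bears double bonds to C2 and to its oxygen, which gives the ketene `[CH2:2]=[C:1]=O`, with C2 as its methylene end. C5 now bears double bonds to O4 and to the unlabelled carbon, which gives the ketene `CC(=C=O)c1ccncc1`.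

Gas phase, electronic energies, barriers from the reactant at its lowest located minimum; the geometries come from B3LYP-D3(BJ)/def2-SVP.

From M06-2X/def2-TZVP to ωB97M-V/def2-TZVP this step's barrier goes from 48.1 kcal/mol to 48.7 kcal/mol: by +0.6 kcal/mol.

Its class, 55 steps computed alike, has a median of +0.5 kcal/mol for that change, with eight of ten from +0.1 kcal/mol to +1.0 kcal/mol: this step lies inside that span.

The class's median move, +0.5 kcal/mol, is small: what counts on a next step of this class computed alike is the allowance: the barrier at M06-2X/def2-TZVP with the median added came within 0.5 kcal/mol of the barrier at ωB97M-V/def2-TZVP in eight of ten or more of these steps.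

For this step too the sum came within the allowance: 48.6 kcal/mol, 0.1 kcal/mol from its barrier at ωB97M-V/def2-TZVP; taken as it is, the barrier at M06-2X/def2-TZVP misses that at ωB97M-V/def2-TZVP by 0.6 kcal/mol; this step is itself among the 55 steps counted.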